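Bonds to make, from `C[C:1]1=[N+:7]([O-:5])CCC1.C[N:3]=[CH2:6]>>C[C@:1]12CCC[N:7]1[O:5][CH2:6][N:3]2C`: C1-N3 and O5-C6. As drawn, from left to right, this step is a 1,3-dipolar cycloaddition of a nitrone to an imine. The nitrone `C[C:1]1=[N+:7]([O-:5])CCC1` is a ring of five atoms: C1, N7 and three methylene carbons. C1 carries a methyl group and a double bond to N7. N7 carries the formal plus charge and, outside the ring, O5, which carries the formal minus charge. The imine `C[N:3]=[CH2:6]` has a methyl group on N3 and a double bond from N3 to C6, a methylene end. The two end atoms of the nitrone's C1, N7, O5 chain each bond to one end of the imine: C1 to N3, O5 to C6. C1-N7 drops to a single bond. N3-C6 drops to a single bond. In the product `C[C@:1]12CCC[N:7]1[O:5][CH2:6][N:3]2C` a new five-membered ring holds C1, N3, C6, O5 and N7, and it shares C1 and N7 with the old ring. Both formal charges are gone. C1 now bears the methyl group, a ring methylene, N7 and N3, and it is drawn with a defined configuration. Measured from the separated molecules, the two barriers share one level, B3LYP-D3(BJ)/def2-SVP in the gas phase, which also gave geometries and harmonic frequencies; in this class two molecules meet at the saddle point. Zero-point energy is what a molecule's vibrations keep at absolute zero; a barrier takes in its change from starting point to saddle point. For this step the calculation gives 8.0 kcal/mol in electronic energy and 10.3 kcal/mol with zero-point energy: its correction is +2.3 kcal/mol. 64 of this class's steps give a median correction of +2.0 kcal/mol; their middle four fifths span +1.6 kcal/mol to +2.2 kcal/mol; the step told here lies over that range. An estimate for a further step of the class: its electronic barrier and 2.0 kcal/mol on top, give or take 0.4 kcal/mol; at least four counted steps in five bear that out. 8.0 kcal/mol plus 2.0 kcal/mol makes 10.0 kcal/mol; computed: 10.3 kcal/mol; the gap, 0.3 kcal/mol, lies inside the margin; the margin is the longer of that range's two sides from the median, so a step beyond the end nearer the median can still lie inside it.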